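I start with what is drawn. The first molecule is the nitrone `CC(=O)/[CH:7]=[N+:4](/C)[O-:8]`. C7 carries an acetyl group and one hydrogen, and it is double-bonded to N4. N4 carries a methyl group and O8. N4 bears the formal positive charge and O8 the formal negative charge. The second molecule is the alkyne `CC[C:9]#[CH:6]`. C6 is the bare terminal carbon with its hydrogen. C9 carries the ethyl group, and I call it the substituted carbon.

The ends of the nitrone are C7 and O8. The ends of the alkyne are C6 and C9. I see two ways to join them. The first way is `CC(=O)/[CH:7]=[N+:4](/C)[O-:8].CC[C:9]#[CH:6]>>CC[C:9]1=[CH:6][C@@H:7](C(C)=O)[N:4](C)[O:8]1`. There C7-C6 forms and O8-C9 forms, and I call this the substituted carbon at oxygen path. The second way is `CC(=O)/[CH:7]=[N+:4](/C)[O-:8].CC[C:9]#[CH:6]>>CC[C:9]1=[CH:6][O:8][N:4](C)[C@@H:7]1C(C)=O`. There C7-C9 forms and O8-C6 forms, and I call this the substituted carbon at carbon path. Two bonds form on each path. C7-N4 drops to a single bond on each, and C6-C9 drops from a triple to a double bond. Each product is a ring of five atoms.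

Now to the forecast made from the structures alone. The forecaster reasoned that the acetyl group would pull density out of the C7-N4 double bond. It reasoned that the empty orbital of the nitrone would concentrate on C7. The forecaster thought that the filled orbital of the alkyne would be polarized toward C6. That should make the pairing of C6 with C7 the dominant interaction. The forecaster argued that the ethyl group would sit over the small oxygen end on that path. It reasoned that on the other path C9 would have to approach C7 and its acetyl group. The forecaster expected that the substituted carbon at oxygen path would have the lower barrier. The forecaster judged that the two effects would reinforce each other and that neither would be extreme.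

For the energies, here the level is ωB97M-V/def2-TZVP//B3LYP-D3(BJ)/def2-SVP in the gas phase, energies are told in electronic energy and a barrier is measured from the separated molecules, save where something else is named. As to the ranking of the paths, the blind forecast that the substituted carbon at oxygen path would have the lower barrier holds: the barrier in electronic energy above the separated molecules at ωB97M-V/def2-TZVP//B3LYP-D3(BJ)/def2-SVP in the gas phase on the substituted carbon at oxygen path, 11.4 kcal/mol, is lower than that on the substituted carbon at carbon path, 12.9 kcal/mol. The blind forecast of 2.0 kcal/mol for the gap by which the substituted carbon at oxygen path would lie below the other, both barriers taken in electronic energy above the separated molecules at ωB97M-V/def2-TZVP//B3LYP-D3(BJ)/def2-SVP in the gas phase, came out 0.5 kcal/mol too large, which counts as a hit.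

Now I follow each path to its transition state. The reacting atoms form a ring of five atoms on both paths, and the acetyl group is s-trans on both. For how far a bond has changed, bond orders are Wiberg bond orders in the IAO basis, at B3LYP-D3(BJ)/def2-SVP.

I take the substituted carbon at oxygen path. C7-C6 has made 34% of its change in bond order at the transition state of the substituted carbon at oxygen path. O8-C9 has made 29% of its change in bond order. For the pair, the two forming bonds have made 32% of their change in bond order on average. This saddle point has a synchronicity of 0.92 at the transition state of the substituted carbon at oxygen path.

Now I turn to the substituted carbon at carbon path. C7-C9 has made 32% of its change in bond order at the transition state of the substituted carbon at carbon path. O8-C6 has made 34% of its change in bond order. O8-C6 and C7-C9 are about equally far along at the transition state of the substituted carbon at carbon path. Taking both bonds, the two forming bonds have made 33% of their change in bond order on average at the transition state of the substituted carbon at carbon path. This saddle point shows a synchronicity of 0.98 at the transition state of the substituted carbon at carbon path.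

I can commit on the two barriers now. The substituted carbon at oxygen path is favoured over the substituted carbon at carbon path, of the paths computed, and the barrier in electronic energy above the separated molecules at ωB97M-V/def2-TZVP//B3LYP-D3(BJ)/def2-SVP in the gas phase of the substituted carbon at carbon path lies 1.5 kcal/mol above that of the substituted carbon at oxygen path.

What sets the two transition states apart? I ask about position on the path. The transition state is early in both paths. How far have the forming bonds come on each path? The mean share of their change in bond order that the two forming bonds have made at the transition state of the substituted carbon at oxygen path, 32%, and that at the transition state of the substituted carbon at carbon path, 33%, are about the same. And how even is the pair of forming bonds? The synchronicity at the transition state of the substituted carbon at oxygen path, 0.92, is smaller than that at the transition state of the substituted carbon at carbon path, 0.98.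

Next I look at the two products, `CCC1=C[C@@H](C(C)=O)N(C)O1` and `CCC1=CON(C)[C@@H]1C(C)=O`. The reaction energy in electronic energy between the separate, relaxed molecules of the two sides at ωB97M-V/def2-TZVP//B3LYP-D3(BJ)/def2-SVP in the gas phase on the substituted carbon at carbon path, -48.7 kcal/mol, is higher than that on the substituted carbon at oxygen path, -51.8 kcal/mol.

I take one last look at the barriers. The barrier in electronic energy above the separated molecules at B3LYP-D3(BJ)/def2-SVP in the gas phase on the substituted carbon at oxygen path, 7.9 kcal/mol, and that on the substituted carbon at carbon path, 8.6 kcal/mol, are about the same.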